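I start with what the forecaster could see. It had the drawn structures, the list of bonds that change, the level and the medium. It had no number from the calculation. I put myself in the same place.

The reactant is `COCCOC=O`. With labels it reads `CO[CH2:6][CH2:4][O:3][CH:1]=[O:2]`. A formate ester hangs on C4 through O3. C6 sits next to C4 and carries a methoxy group and H6. The products are `[CH2:4]=[CH:6]OC` and `[O:3]=[CH:1][OH:2]`. I go through the bonds one by one. H6-O2 forms. H6-C6 breaks. C4-O3 breaks. C6-C4 and C1-O3 rise to double bonds, and C1-O2 drops to a single bond. The reacting atoms are O2, C1, O3, C4, C6 and H6, so they close a ring of six.

Now the forecaster's reasoning, kept short. The forecaster reasoned that the cleavage at C4-O3 would run ahead of the hydrogen transfer. It reasoned that C4 would then carry some positive charge, and that a plain methylene end would give that charge no support. That should keep the barrier up. Against this, the forecaster thought the methoxy group on C6 would ease the departure of H6 as a proton. It thought the lone pair of that oxygen could begin to conjugate with the new double bond. The forecaster assumed the small formyl hydrogen on C1 would let the ring close comfortably. It concluded that the barrier should lie somewhat under that of a simple alkyl ester. For the geometry, it expected C4-O3 to be strongly stretched. It expected H6 to be only part of the way across from C6. The forecaster judged that the transition state would be central.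

I commit to that and move to the computed structure. I take the hydrogen side. H6 starts with an H6-C6 distance of 1.11 Å at the reactant end of the path. The saddle point shows an H6-C6 distance of 1.31 Å at the transition state. On this length, the forecast of 1.35 Å for H6-C6 came out 0.04 Å too long, which counts as a hit. On the other side of H6 the optimised structure has an H6-O2 distance of 1.33 Å.

Next the ester bond. The path begins with a C4-O3 distance of 1.44 Å at the reactant end of the path. At the top I find a C4-O3 distance of 2.03 Å at the transition state. The forecast of 2.05 Å for C4-O3 came out 0.02 Å too long, which counts as a hit.

What moves at the top? The structure has a single imaginary frequency of 1324i cm-1. In that mode, H6-O2 makes up 50% of the stretching of the three forming and breaking bonds in the imaginary mode, and H6-C6 makes up 48% of the stretching of the three forming and breaking bonds in the imaginary mode. By contrast, C4-O3 makes up 1% of the stretching of the three forming and breaking bonds in the imaginary mode.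

Now I need an energy, and a convention for it: barriers are counted from the reactant at its lowest located minimum; unless something else is named they are given in electronic energy, in the gas phase, at ωB97X-D/def2-TZVP//B3LYP-D3(BJ)/def2-SVP. The climb comes out as a barrier of 54.6 kcal/mol in electronic energy above the reactant at its lowest located minimum at ωB97X-D/def2-TZVP//B3LYP-D3(BJ)/def2-SVP in the gas phase. For the height, the blind forecast of 45.0 kcal/mol for the barrier in electronic energy above the reactant at its lowest located minimum at ωB97X-D/def2-TZVP//B3LYP-D3(BJ)/def2-SVP in the gas phase came out 9.6 kcal/mol too low. The two sides are linked by an 11.3 kcal/mol reaction energy in electronic energy between the separate, relaxed molecules of the two sides at ωB97X-D/def2-TZVP//B3LYP-D3(BJ)/def2-SVP in the gas phase.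

How far have the bonds come at the top? A word on the measure: the bond orders are of Wiberg's kind, in the IAO basis and the charges are IAO charges, at B3LYP-D3(BJ)/def2-SVP. In this measure, H6-O2 has made 44% of its change in bond order at the transition state. Likewise H6-C6 has made 50% of its change in bond order, and C4-O3 has made 62% of its change in bond order. Over the set, the three forming and breaking bonds have made 52% of their change in bond order on average. As to where the saddle point lies, the blind forecast that the transition state would be central holds: this is a central transition state.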